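How does this reaction go, bond by bond: `C[Si](C)(C)[N:3]=[N+:4]=[N-:5].Brc1ccc([C:6]#[CH:2])cc1>>C[Si](C)(C)[n:3]1[n:4][n:5][cH:2][c:6]1-c1ccc(Br)cc1`?

A good way in is to name the bonds that have to be made. Two bonds form: N3-C6 and N5-C2. Now read the labels on the left side. N3 is the azide nitrogen that carries silicon with its three methyl groups, N4 is the middle nitrogen of the chain, and N5 is the nitrogen at the open end. As drawn, N4 has a formal positive charge and N5 a formal negative one. On the alkyne, C6 carries the bromophenyl ring and C2 carries the hydrogen. So the nitrogen with silicon on it joins the carbon with the ring on it, and the nitrogen at the open end joins the carbon with the hydrogen on it. On the right side N3, N4, N5, C2 and C6 make a ring of five atoms, and the formal charges are gone. On the left, C6-C2 is a triple bond, and N3-N4 and N4-N5 are double bonds; on the right, all three of them are bonds of that ring. The bromine stays on its benzene ring, on the carbon across from the one that holds C6, and silicon stays on N3.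

As drawn, from left to right, this step is a 1,3-dipolar cycloaddition of an azide to an alkyne.

Before we walk along the path, one convention: unless the sentence names something else, read every energy as electronic energy at B3LYP-D3(BJ)/def2-SVP in the gas phase and every barrier as measured from the complex of the two partners. Also, bond orders are Wiberg bond orders in the IAO basis.

The atoms to watch are N3 and C6 on one side and N5 and C2 on the other. The point at 2% of the stretch of the path in which the bonds change has an electronic energy at B3LYP-D3(BJ)/def2-SVP in the gas phase of 14.4 kcal/mol above the complex of the two partners, with 2.47 Å for N3-C6 (bond order 0.07), 2.42 Å for N5-C2 (0.08).

Where does the transition state lie? The transition state comes at 32% of the stretch of the path in which the bonds change.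

How high is that point? The calculation gives a barrier that comes to 22.8 kcal/mol in electronic energy above the complex of the two partners at B3LYP-D3(BJ)/def2-SVP in the gas phase. Beside that figure stands a barrier that comes to 26.4 kcal/mol in electronic energy above the complex of the two partners at ωB97M-V/def2-TZVP//B3LYP-D3(BJ)/def2-SVP in the gas phase.

Is the transition state early or late? At the transition state the two forming bonds stand, on average, at 24% of their change in bond order; under 40% counts as early and over 60% as late, so it is early; the per cent of the stretch measures something else, the place on the way. The path runs in one stage.

Now look once more at N3, C6, N5 and C2. The point at 99% of the stretch of the path in which the bonds change has an electronic energy at B3LYP-D3(BJ)/def2-SVP in the gas phase of 43.3 kcal/mol below the complex of the two partners, with 1.49 Å for N3-C6 (bond order 1.15), 1.39 Å for N5-C2 (1.30).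

From the point at 99% of that stretch the energy has 14.4 kcal/mol yet to fall to the minimum at the product end of the path. The whole step has a reaction energy that comes to -57.7 kcal/mol in electronic energy between the minima at the two ends of the path at B3LYP-D3(BJ)/def2-SVP in the gas phase.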